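I read the drawn structures before anything else. The reactant is `N[C:6](=O)[N:9](O)N[CH:3]=[O:1]`. N9 carries a hydroxyl group. On one side N9 is bonded to C6, a carbonyl carbon that also bears an amino group. On its other side N9 is bonded to a nitrogen with one hydrogen, and that nitrogen holds the formyl group, C3 with its hydrogen and its doubly bonded O1.

Now the products. Channel 2 gives `N[C:6](=O)[O:1][C@@H:3]1N[N:9]1O`. Channel 1 gives `N[C:6](=O)[O:1][CH:3]1N[N:9]1O`. The atoms are bonded in the same way in both. The drawings differ only in the stereo mark at C3, which channel 2 has and channel 1 lacks. The two channels make and break the same bonds, and with the configuration at N9 left open in both, the drawings do not tell whether the products differ. The reactant is achiral, so the reaction gives both enantiomers, and the hand drawn cannot explain any gap between the channels' numbers.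

I list the changes, which the two channels share. N9-C3 forms, and a three-membered ring of C3 and two nitrogens closes. C6-O1 forms. N9-C6 breaks. C3-O1 drops to a single bond. The carbamoyl group sits on N9 in the reactant and on O1 in the product. The reacting atoms N9, C3, O1 and C6 make a ring of four at the saddle point.

What would one expect of the two channels? The forecaster reasoned that the two channels would be mirror-related closures of N9 onto the formyl carbon. It reasoned that mirror-image saddle points should have identical energies. Any leftover difference was thought to come from numerical scatter or from the flexible groups being arranged differently. The forecaster concluded that the two barriers would be essentially equal.

Now I need energies, and I fix the convention: unless something else is named, an energy here is an electronic energy at B3LYP-D3/TZVP in the gas phase, and a barrier is counted from the reactant as the data set optimised it on its own. The energies are the RGD1 data set's own, at B3LYP-D3/TZVP; the set assigned each saddle point to its reaction with a trained classifier and reports no path followed from any of them at a DFT level; bond orders and charges are ours, at B3LYP-D3(BJ)/def2-SVP on the data set's geometries.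

I take the two sides of the reaction before the barriers. The calculation gives this comparison: the reaction energy in electronic energy at B3LYP-D3/TZVP in the gas phase (between the molecules of the two sides, each as the data set optimised it on its own) on channel 1, 30.7 kcal/mol, and that on channel 2, 30.7 kcal/mol, are about the same.

Next the barriers. On which of the two comes out where: the blind forecast that the two barriers would come out about the same does not hold: the barrier in electronic energy at B3LYP-D3/TZVP in the gas phase (above the reactant as the data set optimised it on its own) on channel 1, 73.6 kcal/mol, is lower than that on channel 2, 75.7 kcal/mol. Mirror-image saddle points do have identical energies, so the gap shows only that the two computed here are not mirror images. On the size of the gap: the blind forecast of 0.3 kcal/mol for the gap between the two barriers in electronic energy at B3LYP-D3/TZVP in the gas phase (above the reactant as the data set optimised it on its own) came out 1.8 kcal/mol too small. In the calculation, the barrier in electronic energy at B3LYP-D3/TZVP in the gas phase (above the reactant as the data set optimised it on its own) of channel 2 lies 2.1 kcal/mol above that of channel 1. No winner is named among these channels: the data set holds further channels from this reactant that are not told here.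

I turn to the two saddle points and ask what sets them apart. One definition is needed here: by bond order is meant the Wiberg bond order in the IAO basis, by charge the IAO charge, at B3LYP-D3(BJ)/def2-SVP on the data set's geometries.

I clear away what is shared. By the calculation, the two channels are about the same in the share of its change in bond order that N9-C3 has made, the share of its change in bond order that C6-O1 has made, the charge on C3, the charge on O1 and the charge on C6, all at the transition state.

That leaves N9-C6 and the atom N9. I take the bond and ask how far it has changed in each picture. The calculation finds that the share of its change in bond order that N9-C6 has made at the transition state of channel 2, 52%, is smaller than that at the transition state of channel 1, 59%.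

Where does each changing bond stand against the others inside one saddle point? For channel 1 the calculation finds that N9-C3 is further along than N9-C6 at the transition state of channel 1, and N9-C6 is further along than C6-O1 at the transition state of channel 1. For channel 2 it finds that at the transition state of channel 2, N9-C3 is further along than N9-C6, and at the transition state of channel 2, N9-C3 is further along than C6-O1.

Now the atom that the breaking bond and the ring-closing bond share. N9 is the one reacting atom whose charge was absent from the shared list. The calculation finds that the charge on N9 at the transition state of channel 1, 0.07 e, is more negative than that at the transition state of channel 2, 0.12 e.

Does the charge on N9 go along with the barrier in this pair?

In this pair the lower barrier in electronic energy at B3LYP-D3/TZVP in the gas phase goes with the less positive charge on N9 at the transition state.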